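Start from what the drawing puts on the reacting atoms: `C[c:9]1[n:2][n:11][cH:4][n:1][n:10]1.CO[C:7]#[CH:3]>>CO[C:7]1=[CH:3][C@@H:4]2[N:11]=[N:2][C@@:9]1(C)[N:10]=[N:1]2`. As drawn, from left to right, this step is a Diels-Alder reaction of an azine with an alkyne.

On the left stand two molecules. The azine `C[c:9]1[n:2][n:11][cH:4][n:1][n:10]1` is a six-membered ring of four nitrogens and two carbons. Its reacting atoms are those two carbons: C9 carries a methyl group and C4 a hydrogen. The alkyne `[CH:3]#[C:7]OC` has a terminal triple bond, C7-C3, with a methoxy group on C7 and a hydrogen on C3.

Two bonds are new on the right, and none is gone outright. C9-C7 forms between the methyl-bearing carbon and the methoxy-bearing carbon, and C4-C3 forms between the two hydrogen-bearing carbons. The right side is one molecule, `CO[C:7]1=[CH:3][C@H:4]2[N:1]=[N:10][C@:9]1(C)[N:2]=[N:11]2`, a bicyclic system with C9 and C4 as bridgeheads, linked by three two-atom bridges: C7-C3, N2-N11 and N10-N1. C7-C3 drops from a triple to a double bond. N2-N11 and N10-N1 each rise to a double bond, while C9-N2, C9-N10, N11-C4 and N1-C4 each drop to a single bond. As drawn, the product has a defined configuration at each of the bridgeheads.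

Each reaction energy is the difference between the separate, relaxed molecules of the two sides: what the product side has, less what the reactant side has; a single level serves throughout, B3LYP-D3(BJ)/def2-SVP in the gas phase, for geometries and harmonic frequencies too; the class is one in which two molecules become one; each species counts as an ideal gas at 1 atm, 298.15 K; what is called the entropy term is minus the temperature times the change of entropy: plus where entropy is lost, minus where it is gained. The electronic reaction energy of this step, -48.6 kcal/mol, becomes -30.2 kcal/mol in free energy: the correction amounts to +18.4 kcal/mol. Two molecules end as one, so free motion has turned into vibration: the entropy term alone comes to +16.0 kcal/mol; zero-point energy and thermal enthalpy make up the other +2.4 kcal/mol of the correction. Over 30,148 computed steps of every class in which two molecules become one (up to 28 non-hydrogen atoms), +18.1 kcal/mol is the median correction, and from +16.0 kcal/mol to +19.8 kcal/mol lie four in five; where no class is known, the rule by the count of molecules serves: add 18.1 kcal/mol to the electronic reaction energy and keep a margin of 2.1 kcal/mol. That margin comes from the classes counted, most of them cycloadditions, and does not hold for every class: many steps that join two molecules add only about 15 kcal/mol. Counting this class alone, 182 steps give a median correction of +17.7 kcal/mol, four in five between +15.7 kcal/mol and +19.3 kcal/mol; this step's own correction lies inside that range. To estimate the reaction energy in free energy of a further step of this class, add 17.7 kcal/mol to its electronic reaction energy and allow a margin of 2.0 kcal/mol (that range's widest reach from the median: at least four in five of the counted corrections are inside that margin); both margins are on the correction between the two kinds of energy, neither on the level's own error. The rule by the count of molecules, worked on this step, gives -30.5 kcal/mol where the calculation has -30.2 kcal/mol: 0.3 kcal/mol apart, inside that rule's margin of 2.1 kcal/mol. The class's rule, worked likewise: -48.6 kcal/mol plus 17.7 kcal/mol gives -30.9 kcal/mol, and that lies 0.7 kcal/mol from the computed -30.2 kcal/mol, inside the class's margin of 2.0 kcal/mol; here the rule by the count of molecules comes nearer.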